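You ask how high the barrier of this step is, and from where it should be counted.

Look at the drawing first: `[CH:4]#[N+:8][CH2-:1].O=C1OC[CH:5]=[CH:6]1>>O=C1OC[C@H:5]2[CH:4]=[N:8][CH2:1][C@@H:6]12`. In the open-chain partner, C4 bears one hydrogen and a triple bond to the positively charged N8, and N8 is joined to the negatively charged methylene end C1. In the lactone ring, C6 sits next to the carbonyl carbon, and C5 sits next to the ring methylene that leads to the ring oxygen. C4-C5 and C1-C6 are the two bonds that form, so a new five-membered ring closes onto the lactone ring, C5-C6 drops to a single bond, and C4-N8 drops to a double bond.

The step drawn here, read from left to right, is a 1,3-dipolar cycloaddition of a nitrile ylide to an alkene.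

From the structures one would expect a very reactive dipole, with a high-lying occupied orbital and a narrow gap to the empty orbital of the alkene. The forecaster reasoned that the lactone carbonyl would lower that empty orbital and speed the approach. The forecaster expected the placing of C1 on C6 to work against the natural polarization, which would lift the saddle point somewhat, but that premise is probably mistaken: the nucleophilic end of such an ylide is usually the nitrile carbon, C4, which here meets the electrophilic C5. On the energy of the whole step, the forecaster reasoned that two strong carbon-carbon sigma bonds would replace one carbon-carbon pi bond and the weak dipolar character of the ylide. The gain of an imine double bond and the loss of the cumulated system should make the step downhill.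

Now to the numbers, with one convention in place: unless something else is named, an energy here is an electronic energy at ωB97M-V/def2-TZVP on geometries from B3LYP-D3(BJ)/def2-SVP in the gas phase and a barrier is counted from the separated molecules. The calculation finds a barrier that comes to 2.7 kcal/mol in electronic energy above the separated molecules at ωB97M-V/def2-TZVP//B3LYP-D3(BJ)/def2-SVP in the gas phase. Turning to that saddle point, the blind forecast of 9.0 kcal/mol for the barrier in electronic energy above the separated molecules at ωB97M-V/def2-TZVP//B3LYP-D3(BJ)/def2-SVP in the gas phase was 6.3 kcal/mol too high.

Let us walk through the kinds of energy. Next along the line stands a barrier that comes to 4.3 kcal/mol in electronic energy with zero-point energy above the separated molecules at ωB97M-V/def2-TZVP//B3LYP-D3(BJ)/def2-SVP in the gas phase. Enthalpy brings a barrier that comes to 3.6 kcal/mol in enthalpy above the separated molecules at ωB97M-V/def2-TZVP//B3LYP-D3(BJ)/def2-SVP in the gas phase. Free energy gives a barrier that comes to 16.0 kcal/mol in free energy (harmonic, 1 atm) above the separated molecules at ωB97M-V/def2-TZVP//B3LYP-D3(BJ)/def2-SVP in the gas phase. The other treatment of the low modes gives a barrier that comes to 16.2 kcal/mol in free energy (low modes after Grimme, 1 atm) above the separated molecules at ωB97M-V/def2-TZVP//B3LYP-D3(BJ)/def2-SVP in the gas phase.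

For molecules in a solvent, the standard state of a free energy is a concentration of a mole per litre, where a gas is referred to a fixed pressure. On that footing we have a barrier that comes to 14.1 kcal/mol in free energy (harmonic, 1 M) above the separated molecules at ωB97M-V/def2-TZVP//B3LYP-D3(BJ)/def2-SVP in the gas phase. Both changes of treatment in place, the figure is a barrier that comes to 14.3 kcal/mol in free energy (low modes after Grimme, 1 M) above the separated molecules at ωB97M-V/def2-TZVP//B3LYP-D3(BJ)/def2-SVP in the gas phase.

So far every count began at the separated molecules. The two partners can also form a complex at the reactant end of the path, and that minimum offers a barrier that comes to 8.8 kcal/mol in electronic energy above the complex of the two partners at ωB97M-V/def2-TZVP//B3LYP-D3(BJ)/def2-SVP in the gas phase. Counted from the complex of the two partners the barrier in electronic energy at B3LYP-D3(BJ)/def2-SVP in the gas phase is 7.6 kcal/mol higher than counted from the separated molecules. Keep basis-set superposition in mind: with a double-zeta basis, partners that sit close use each other's basis functions, so the complex and the saddle point both come out a few kcal/mol too low relative to the separated molecules.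

Last comes where the step leads. The path shows a -67.8 kcal/mol reaction energy in electronic energy between the minima at the two ends of the path at ωB97M-V/def2-TZVP//B3LYP-D3(BJ)/def2-SVP in the gas phase. The two sides show a -74.0 kcal/mol reaction energy in electronic energy between the separate, relaxed molecules of the two sides at ωB97M-V/def2-TZVP//B3LYP-D3(BJ)/def2-SVP in the gas phase. The blind forecast of -57.0 kcal/mol for the reaction energy in electronic energy between the separate, relaxed molecules of the two sides at ωB97M-V/def2-TZVP//B3LYP-D3(BJ)/def2-SVP in the gas phase was 17.0 kcal/mol too high.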